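Look first at what sits on the reacting atoms. In `CO[c:5]1o[cH:3][cH:8][cH:2]1` the carbon C5 carries a methoxy group and is bonded to the ring oxygen. C3, on the other side of that oxygen, carries a hydrogen. In `N#C[C:4](C#N)=[CH2:9]` the carbon C4 bears two cyano groups, while C9 is a plain methylene end. What has to happen? C5-C9 forms and C3-C4 forms, and the oxygen-bridged bicycle `CO[C@:5]12O[C@H:3]([CH:8]=[CH:2]1)[C:4](C#N)(C#N)[CH2:9]2` results. At the transition state the reacting atoms form a ring of six atoms.

How high would you put the climb from the drawings alone? The forecaster reasoned that the methoxy group and the ring oxygen push electrons into the furan ring. It reasoned that the two cyano groups would spread any charge arriving at C4. The forecaster argued that such a paired donor and acceptor should have a small frontier orbital gap, and that charge transfer should keep the barrier low. The main cost was expected to be the furan's lost delocalization. For the reaction energy, the forecaster thought that two new sigma bonds replacing two pi bonds would release energy, but that the lost delocalization and the bridged skeleton should take some of it back.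

Now we need a convention: unless something else is named, an energy here is an electronic energy at ωB97M-V/def2-TZVP on geometries from B3LYP-D3(BJ)/def2-SVP in the gas phase, and a barrier is counted from the separated molecules. For this saddle point the calculation gives an 11.8 kcal/mol barrier in electronic energy above the separated molecules at ωB97M-V/def2-TZVP//B3LYP-D3(BJ)/def2-SVP in the gas phase. On the height of the climb, the blind forecast of 11.0 kcal/mol for the barrier in electronic energy above the separated molecules at ωB97M-V/def2-TZVP//B3LYP-D3(BJ)/def2-SVP in the gas phase lies 0.8 kcal/mol under the calculated value and counts as a hit. The adduct comes out with a reaction energy of -17.4 kcal/mol in electronic energy between the separate, relaxed molecules of the two sides at ωB97M-V/def2-TZVP//B3LYP-D3(BJ)/def2-SVP in the gas phase. The blind forecast of -19.0 kcal/mol for the reaction energy in electronic energy between the separate, relaxed molecules of the two sides at ωB97M-V/def2-TZVP//B3LYP-D3(BJ)/def2-SVP in the gas phase lies 1.6 kcal/mol under the calculated value and counts as a hit.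

Is that one number the barrier? It is one of several. With vibrations at rest included you have a 12.8 kcal/mol barrier in electronic energy with zero-point energy above the separated molecules at ωB97M-V/def2-TZVP//B3LYP-D3(BJ)/def2-SVP in the gas phase. The enthalpy of activation is the heat content of the saddle point minus that of the starting molecules, thermal terms included. Here it is a 12.3 kcal/mol barrier in enthalpy above the separated molecules at ωB97M-V/def2-TZVP//B3LYP-D3(BJ)/def2-SVP in the gas phase. The next kind is a 25.6 kcal/mol barrier in free energy (harmonic, 1 atm) above the separated molecules at ωB97M-V/def2-TZVP//B3LYP-D3(BJ)/def2-SVP in the gas phase. Treat the soft vibrations differently and you quote a 26.1 kcal/mol barrier in free energy (low modes after Grimme, 1 atm) above the separated molecules at ωB97M-V/def2-TZVP//B3LYP-D3(BJ)/def2-SVP in the gas phase. Change the standard state and you quote a 24.2 kcal/mol barrier in free energy (low modes after Grimme, 1 M) above the separated molecules at ωB97M-V/def2-TZVP//B3LYP-D3(BJ)/def2-SVP in the gas phase.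

What do other levels say? Here, keeping the structures of the saddle point and of the minima on both sides as B3LYP-D3(BJ)/def2-SVP gave them, the barrier in electronic energy above the separated molecules in the gas phase is 7.5 kcal/mol at B3LYP-D3(BJ)/def2-SVP, 9.5 kcal/mol at M06-2X/6-311+G(d,p), 8.4 kcal/mol at M06-2X/6-31G(d), 11.3 kcal/mol at ωB97X-D/6-311+G(d,p) and 11.8 kcal/mol at ωB97M-V/def2-TZVP. Last comes the medium: going from the gas phase to the SMD (solvation model based on density) continuum model of acetonitrile at B3LYP-D3(BJ)/def2-SVP, in electronic energy, lowers the barrier, counted from the separated molecules, by 1.6 kcal/mol, and going from the gas phase to the SMD (solvation model based on density) continuum model of toluene at B3LYP-D3(BJ)/def2-SVP, in electronic energy, moves the barrier, counted from the separated molecules, by 0.6 kcal/mol, which counts as about the same.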